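`COC(=O)[C:9]([C:6](C[Si](C)(C)C)=[CH2:4])=[N+:2]=[N-:5]`

The bonds to make and to rework are C4-N5, C4-C6 and C6-C9, with the atoms numbered in `COC(=O)[C:9]([C:6](C[Si](C)(C)C)=[CH2:4])=[N+:2]=[N-:5]>>COC(=O)[C:9]1=[C:6](C[Si](C)(C)C)[CH2:4][N:5]=[N:2]1`. The step drawn here, read from left to right, is a 1,5-electrocyclisation of a vinyldiazo compound to a 3H-pyrazole. The reactant, `[CH2:4]=[C:6](C[Si](C)(C)C)[C:9](=[N+:2]=[N-:5])C(=O)OC`, is a diazo ester carrying an alkene. C9 is the diazo carbon: it is bonded to the ester carbon, to C6, and by a double bond to N2. N2 is the central nitrogen of the diazo group and carries the formal positive charge, while N5 is the terminal nitrogen and carries the formal negative charge. C6 is the inner alkene carbon. Besides C9, it bears a trimethylsilylmethyl group, and it is double-bonded to C4. C4 is a methylene end, with two hydrogens on it. The chain from the terminal nitrogen to the methylene end runs N5, N2, C9, C6, C4, five atoms long, and its two ends are the atoms that have to meet. C4-N5 forms, and it is the one new bond of the step. C4-C6 drops to a single bond. C6-C9 rises to a double bond. N2-N5 is drawn double on both sides of the arrow, and N2 stays attached to C9, now by a single bond. No hydrogen moves, and the ester group and the trimethylsilylmethyl group stay on C9 and C6. The product, `COC(=O)[C:9]1=[C:6](C[Si](C)(C)C)[CH2:4][N:5]=[N:2]1`, is a neutral five-membered ring of C9, C6, C4, N5 and N2, with the formal charges gone. Gas phase, electronic energies, barriers from the reactant at its lowest located minimum; the geometries come from B3LYP-D3(BJ)/def2-SVP. This step's barrier is 23.3 kcal/mol at B3LYP-D3(BJ)/def2-SVP and 23.4 kcal/mol at B3LYP-D3(BJ)/def2-TZVP: it moves by +0.1 kcal/mol. Eight of ten of the 54 steps of its class computed alike show a move between -0.8 kcal/mol and +0.2 kcal/mol, with a median of 0.0 kcal/mol: this step lies inside that span. The class's median move, 0.0 kcal/mol, is small: what counts on a next step of this class computed alike is the allowance: the barrier at B3LYP-D3(BJ)/def2-SVP with the median added came within 0.8 kcal/mol of the barrier at B3LYP-D3(BJ)/def2-TZVP in eight of ten or more of these steps. On this step itself 23.3 kcal/mol with the median added gives 23.3 kcal/mol, 0.1 kcal/mol from the 23.4 kcal/mol at B3LYP-D3(BJ)/def2-TZVP: within that allowance; with nothing added the two barriers lie 0.1 kcal/mol apart; this step is itself among the 54 steps counted.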